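Question: for the step `C[CH:3]=[N+:6]=[N-:2].CC(=O)[C:8](C)=[CH2:1]>>CC(=O)[C@@:8]1(C)[C@H:3](C)[N:6]=[N:2][CH2:1]1`, how high is the barrier, how long are the two forming bonds at the transition state, and what does that transition state look like?

The forecaster could see the structures, the bonds that change, the level and the medium; it could see no number of the calculation.

As drawn, from left to right, this step is a 1,3-dipolar cycloaddition of a diazo compound to an alkene.

Partner A is `C[CH:3]=[N+:6]=[N-:2]`, which bears N2, C3 and N6, and partner B is `[CH2:1]=[C:8](C)C(C)=O`, which bears C1 and C8.

In partner A, C3 carries a methyl group and is joined to N6, which stands between C3 and the terminal N2. N6 has a formal positive charge and N2 a formal negative one. In partner B, C8 carries a methyl group and an acetyl group and is double-bonded to C1, a methylene end. As drawn, C3-C8 and N2-C1 form, while C8-C1 and C3-N6 each drop to a single bond. The product is a ring of five atoms: C8, C3, N6, N2 and C1. C8 ends up bonded to four carbons.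

From these structures the forecaster reasoned that the largest orbital coefficient of partner A should sit on C3 and that of partner B on C1. It reasoned that pairing C3 with C8 and N2 with C1 would be a mismatch. The forecaster argued that this mismatch should remove much of the electronic push toward unequal bonds. It expected C3 to pay a further cost in approaching a carbon that carries both a methyl and an acetyl group. The forecaster concluded that the barrier should stand noticeably above that of a well-matched addition. It thought that neither end would have a strongly preferred partner, so the two forming bonds should be close in length. The forecaster assumed that a carbon-carbon bond would be the more developed of the two. It reasoned that the groups on C8 should push C3 back out, and that C3-C8 should be only slightly shorter than N2-C1. The forecaster judged both distances to lie roughly midway between contact and the final bonds, so the transition state should be central.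

Now the calculation, and with it the shape of the path. The path runs in one stage. The transition state on it has a single imaginary frequency of 418i cm-1, and the reacting atoms form a ring of five atoms there. C3-C8 makes up 54% of the stretching of the two forming bonds in the imaginary mode, and N2-C1 makes up 46% of the stretching of the two forming bonds in the imaginary mode.

Next comes the energy. What follows is electronic energy with zero-point energy at ωB97M-V/def2-TZVP on geometries from B3LYP-D3(BJ)/def2-SVP in the gas phase, with each barrier counted from the complex of the two partners, wherever nothing else is named. The climb can be split into what each partner pays and what the pair receives. The 20.4 kcal/mol of electronic energy to distort partner A, the 8.1 kcal/mol of electronic energy to distort partner B and the electronic interaction energy of -20.2 kcal/mol between them add up to the barrier of 8.3 kcal/mol in electronic energy above the separated molecules at B3LYP-D3(BJ)/def2-SVP in the gas phase. The height that the question asks for is a barrier of 17.7 kcal/mol at ωB97M-V/def2-TZVP//B3LYP-D3(BJ)/def2-SVP in the gas phase, in electronic energy with zero-point energy, above the complex of the two partners. The blind forecast of 19.0 kcal/mol for the barrier in electronic energy with zero-point energy above the complex of the two partners at ωB97M-V/def2-TZVP//B3LYP-D3(BJ)/def2-SVP in the gas phase proved 1.3 kcal/mol too high, which counts as a hit. The closing of the ring then comes with a reaction energy of -28.3 kcal/mol at ωB97M-V/def2-TZVP//B3LYP-D3(BJ)/def2-SVP in the gas phase, in electronic energy with zero-point energy, between the minima at the two ends of the path.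

Now the lengths, starting with the new carbon-carbon bond. The path ends with a C3-C8 distance of 1.56 Å at the product end of the path, and the transition state has a C3-C8 distance of 2.32 Å at the transition state. The forecast of 2.28 Å for C3-C8 proved 0.04 Å too short, which counts as a hit.

The new carbon-nitrogen bond is the second length to read. The path ends with an N2-C1 distance of 1.48 Å at the product end of the path, and the transition state has an N2-C1 distance of 2.12 Å at the transition state. The forecast of 2.32 Å for N2-C1 proved 0.20 Å too long. The guess that C3-C8 would be slightly shorter than N2-C1 does not hold: C3-C8 is the longer of the two.

What remains is the look of the transition state. The bond orders are of Wiberg's kind, in the IAO basis and the charges are IAO charges, at B3LYP-D3(BJ)/def2-SVP. The charges on partner A come as -0.23 e on C3 at the reactant end of the path, then -0.10 e on C3 at the transition state. At its nitrogen end the pair is -0.16 e on N2 at the reactant end of the path, then -0.09 e on N2 at the transition state. The new bonds carry a bond order of 0.30 for C3-C8 and a bond order of 0.39 for N2-C1. The bonds of the old skeleton stand at a bond order of 1.28 for C3-N6, a bond order of 1.47 for C8-C1 and a bond order of 2.23 for N6-N2. On the scale from one end of the path to the other, C3-C8 stands at 32% of its change in bond order, and N2-C1 stands at 38% of its change in bond order. The guess that the carbon-carbon bond would be the more developed does not hold: N2-C1 is ahead in bond order. The two forming bonds have made 35% of their change in bond order on average. The blind forecast that the transition state would be central does not hold: the saddle point is early.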